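The bond to be made in `CC/[CH:1]=[C:9](/C(=[OH+])[CH:7]=[CH2:3])C(F)(F)F>>CC[C@H:1]1[CH2:3][CH+:7]C(O)=[C:9]1C(F)(F)F` is C3-C1; no bond has to be broken outright, and C3-C7 and C9-C1, each double in the reactant, each drop to a single bond. The step drawn here, read from left to right, is a Nazarov cyclisation. The reactant is a protonated ketone: its carbonyl carbon, which carries no label, is double-bonded to an oxygen that bears one hydrogen and the formal positive charge. On one side of that carbon stands a vinyl arm, in which C7 is double-bonded to the terminal methylene carbon C3. On the other side stands C9, which carries a trifluoromethyl group and is double-bonded to C1. C1 bears one hydrogen and an ethyl group, and the ethyl group is drawn trans to the carbonyl carbon across C9-C1. C3 and C1 are the two ends of the five-carbon chain that runs through C7, the carbonyl carbon and C9. The product holds a new five-membered ring, closed by C3-C1 and made up of C1, C3, C7, the oxygen-bearing carbon and C9. In it, C1 is a stereocentre drawn with one defined configuration, and C3 is a ring methylene carbon. C7 bears one hydrogen and the formal positive charge. The oxygen-bearing carbon carries a hydroxy group and a new double bond to C9. Electronic energies in the gas phase, barriers from the reactant at its lowest located minimum; both levels on geometries from B3LYP-D3(BJ)/def2-SVP. From B3LYP/def2-SVP to B3LYP-D3(BJ)/def2-SVP this step's barrier goes from 21.0 kcal/mol to 19.3 kcal/mol: by -1.7 kcal/mol. Among the 130 steps of its class computed alike the median move is -1.5 kcal/mol; between -2.3 kcal/mol and -0.6 kcal/mol lie eight of ten: this step lies inside that span. The barrier at B3LYP/def2-SVP with the class's median added came within 0.9 kcal/mol of the barrier at B3LYP-D3(BJ)/def2-SVP in eight of ten or more of these steps: allow for as much on a next step of the class. On this step itself 21.0 kcal/mol with the median added gives 19.5 kcal/mol, 0.2 kcal/mol from the 19.3 kcal/mol at B3LYP-D3(BJ)/def2-SVP: within that allowance; taken as it is, the barrier at B3LYP/def2-SVP misses that at B3LYP-D3(BJ)/def2-SVP by 1.7 kcal/mol; this step is itself among the 130 steps counted.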